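Read the groups off the drawing of `CC/[CH:2]=[N+:7](/C)[CH2-:3].C[C:4]#[C:8]Br>>CC[C@H:2]1[N:7](C)[CH2:3][C:8](Br)=[C:4]1C`: C2 bears an ethyl group and one hydrogen, N7 a methyl group, C3 two hydrogens, C4 a methyl group, C8 a bromine atom. As drawn, from left to right, this step is a 1,3-dipolar cycloaddition of an azomethine ylide to an alkyne.

The ylide is `[CH2-:3]/[N+:7](C)=[CH:2]\CC`, a three-atom chain C2, N7, C3 with a double bond between C2 and N7. N7 carries the positive formal charge and C3, the methylene end, the negative one, so the molecule is neutral overall. The alkyne is `C[C:4]#[C:8]Br`, a three-carbon chain ending in bromine: C4 and C8 are joined by the triple bond, and neither of them carries a hydrogen. The two ends of the ylide differ, and so do the two ends of the alkyne, so two pairings of ends can be drawn; this reaction as drawn has one of them. Two bonds form: C2-C4 joins the ethyl-bearing end of the ylide to the methyl-bearing alkyne carbon, and C3-C8 joins the methylene end to the bromine-bearing carbon. In the same step C2-N7 drops to a single bond and C4-C8 drops to a double bond. Nothing leaves: all atoms of both reactants end up in the one product. The product `CC[C@@H:2]1[C:4](C)=[C:8](Br)[CH2:3][N:7]1C` holds a new five-membered ring of N7, C2, C4, C8 and C3, with its one double bond between C4 and C8. C2 is now a stereocentre bearing the ethyl group and a hydrogen, C4 and C8 are alkene carbons bearing the methyl group and the bromine atom, N7 is a neutral amine nitrogen with its methyl group, and C3 is a ring methylene between N7 and C8.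

Barriers from the complex of the two partners, in electronic energy, in the gas phase, on geometries optimised at B3LYP-D3(BJ)/def2-SVP. The two molecules first bind to a complex that lies 4.6 kcal/mol below them at B3LYP-D3(BJ)/def2-SVP; the saddle point lies above that complex and 0.9 kcal/mol below the separated molecules: hence the barriers here count from the complex. The depth of the complex is no sharp number here: in a double-zeta basis close partners borrow each other's basis functions, and that lowers both the complex and the transition state by a few kcal/mol against the separated molecules.

The barrier of this step: 3.7 kcal/mol at B3LYP-D3(BJ)/def2-SVP; 5.2 kcal/mol at ωB97M-V/def2-TZVP; the move, +1.5 kcal/mol. The class's own record, 137 steps computed alike: a median move of +1.1 kcal/mol, eight of ten from 0.0 kcal/mol to +1.7 kcal/mol: this step lies inside that span. For a next step of this class computed alike: add the class's median to the barrier at B3LYP-D3(BJ)/def2-SVP and allow for 1.1 kcal/mol: in eight of ten or more of these steps the sum lay that near the barrier at ωB97M-V/def2-TZVP. For this step the sum is 4.8 kcal/mol and the barrier at ωB97M-V/def2-TZVP 5.2 kcal/mol: 0.4 kcal/mol apart, within the allowance; with nothing added the two barriers lie 1.5 kcal/mol apart; this step is itself among the 137 steps counted.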